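`[n:8]1n2c(nc(c1)C)ncc2-c1cc(-c2c(C#N)cccc2)ccc1.[CH3:4][Br:7]`

A: N8-C4 to make, C4-Br7 to break, as drawn in `[n:8]1n2c(nc(c1)C)ncc2-c1cc(-c2c(C#N)cccc2)ccc1.[CH3:4][Br:7]>>c1cc(c(cc1)-c1cccc(c1)-c1n2c(nc(c[n+:8]2[CH3:4])C)nc1)C#N.[Br-:7]`.

B: What stands on the reacting atoms?

A: C4 carries three hydrogens besides the bromine. N8 is an unsubstituted ring nitrogen, bonded to a ring carbon with one hydrogen and to the nitrogen shared by the fused rings. In the product N8 bears C4 and a formal positive charge, and Br7 is bromide.

B: And the rest of the heterocycle?

A: It fuses a six-membered ring, bearing a methyl group, to a five-membered ring, bearing an aryl group that carries a cyanophenyl ring.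

B: How near does that aryl group stand to N8?

A: The ring carbon that bears it is bonded to the nitrogen that neighbours N8.

B: What kind of step is this?

A: As drawn, the step is a displacement of halide from an alkyl halide by a pyridine-type nitrogen.

B: What does the transition state look like around C4?

A: The optimised structure has 1.85 Å for N8-C4 and 2.58 Å for C4-Br7 at the saddle, with N8-C4-Br7 at 179° at the transition state.

B: And the two structures on either side of it?

A: Beside those lengths stand C4-Br7 at 1.94 Å at the reactant end of the path and N8-C4 at 1.49 Å in the path's last minimum.

B: How much bonding does C4 share with each neighbour, and which partner gives electrons?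

A: Here the charges and the Wiberg bond orders were taken from GFN2-xTB. The saddle point carries a bond order of 0.49 for N8-C4 in the transition structure and a bond order of 0.41 for C4-Br7. On the electrons, the substrate has given up charge at the saddle point, and the bromomethane has taken up charge at the saddle point.

B: How high is the climb?

A: Note that barriers start from the complex of the two partners, in gas-phase electronic energy, unless noted. Behind both geometries and energies stands OrbMol v2, which is a neural network potential. The calculation assigns this step a 40.3 kcal/mol barrier. One initial conformer stands behind the barrier. The potential imitates ωB97M-V in def2-TZVPD.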